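Question: how high is the barrier for the ring closure between `[O-:3][N+:5]#[C:7]Cl` and `CC(C)(C)/[CH:8]=[CH:6]/[N+](=O)[O-]`, how long are the two new bonds at the saddle point, and where on the path does that saddle point lie?

A forecaster was given the two drawn structures, the product `CC(C)(C)[C@H:8]1[O:3][N:5]=[C:7](Cl)[C@@H:6]1[N+](=O)[O-]` and the bonds that change, and it saw no number of the calculation. The drawings show this. Partner A is `[O-:3][N+:5]#[C:7]Cl`, which bears O3, N5 and C7, and partner B is `CC(C)(C)/[CH:8]=[CH:6]/[N+](=O)[O-]`, which bears C6 and C8. O3 carries a formal negative charge and N5 a formal positive one, and C7 bears the chlorine atom. In the alkene, C6 bears the nitro group and C8 the tert-butyl group. C7-C6 forms and O3-C8 forms, and the product holds a ring of five atoms made of O3, N5, C7, C6 and C8.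

The forecaster reasoned that the nitro group polarises the alkene and makes C6 the end that the carbon of the dipole would attack. It thought that the chlorine atom pulls electron density from C7, and that the tert-butyl group on C8 would stand in the way of the incoming oxygen. From this the forecaster concluded that the carbon-carbon contact should be the shorter of the two at the saddle point, and that the carbon-oxygen contact should be the longer one. On the barrier, the forecaster argued that the two molecules would make a well-matched pair, and that the tert-butyl group would add some cost at the oxygen end. It assumed that the complex of the two molecules would be stabilised before the climb, and it expected the height above that complex to be set accordingly. On the position, the forecaster judged that both new bonds would still be long against their final lengths, and that the alkene carbons would be only partly pyramidalised. It expected a reaction that releases energy, so the saddle point should come early on the path.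

Now the calculation, beginning with geometry. At the saddle point the reacting atoms form a ring of five atoms, and the path runs in one stage. The optimised structure has a C7-C6 distance of 2.28 Å at the transition state. The forecast of 2.12 Å for C7-C6 is 0.16 Å shorter than the calculated value. The other new contact shows an O3-C8 distance of 2.33 Å. On this oxygen-carbon contact, the forecast of 2.42 Å for O3-C8 is 0.09 Å longer than the calculated value and counts as a hit. For scale, the ring in its final form has a C7-C6 distance of 1.50 Å at the product end of the path and an O3-C8 distance of 1.46 Å.

The lengths say where the atoms stand; how much bonding there is takes another measure, and here charges are IAO charges and bond orders are Wiberg bond orders in the IAO basis, at B3LYP-D3(BJ)/def2-SVP. By that measure the bond order of C7-C6 at the transition state, 0.23, and that of O3-C8, 0.21, are about the same. Within the dipole and the alkene the computed values are a bond order of 2.08 for C7-N5 at the transition state, a bond order of 1.40 for O3-N5 and a bond order of 1.59 for C6-C8. As a share of the whole change, the two forming bonds have made 23% of their change in bond order on average. Where the saddle point lies on the path is the next item: the blind forecast that the transition state would be early holds: this is an early transition state.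

The energies remain. As a convention, what follows is electronic energy at ωB97M-V/def2-TZVP on geometries from B3LYP-D3(BJ)/def2-SVP in the gas phase wherever nothing else is named, with each barrier counted from the complex of the two partners. Between its two ends the path has a -52.2 kcal/mol reaction energy in electronic energy between the minima at the two ends of the path at ωB97M-V/def2-TZVP//B3LYP-D3(BJ)/def2-SVP in the gas phase. The climb from the complex is a barrier in electronic energy above the complex of the two partners at ωB97M-V/def2-TZVP//B3LYP-D3(BJ)/def2-SVP in the gas phase that comes to 13.9 kcal/mol. The blind forecast of 12.0 kcal/mol for the barrier in electronic energy above the complex of the two partners at ωB97M-V/def2-TZVP//B3LYP-D3(BJ)/def2-SVP in the gas phase lies 1.9 kcal/mol under the calculated value and counts as a hit.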